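What changes in `O=[N+]([O-])c1ccc([S@:9]([CH2:4][CH:1]=[CH2:3])=[O:6])cc1>>O=[N+]([O-])c1ccc([S:9][O:6][CH2:3][CH:1]=[CH2:4])cc1`, and what barrier does the step have?

C3-O6 has to be made and C4-S9 has to be broken. As drawn, from left to right, this step is a [2,3]-sigmatropic rearrangement of an allylic sulfoxide or selenoxide (the Mislow-Evans type).

Take the left-hand structure slowly. It is one molecule, neutral overall, with the sulfur atom S9 at its centre, and S9 is drawn with a defined configuration. Three groups stand on S9: the oxygen O6, joined by a double bond as drawn; the methylene carbon C4 of an allyl group; and a benzene ring that carries a nitro group para to the sulfur. The allyl chain runs from C4 to the methine carbon C1 and on to the terminal methylene carbon C3, with its carbon-carbon double bond drawn between C1 and C3.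

Now the changes, one at a time. C3-O6 forms, joining the terminal carbon of the chain to the oxygen. C4-S9 breaks, which takes the chain off the sulfur. C1-C4 rises to a double bond, and C3-C1 drops to a single bond. S9-O6 drops to a single bond, and the oxygen stays on the sulfur.

What is new in the product is a sulfur-oxygen-carbon link: O6 now bears S9 and C3, S9 bears O6 and the benzene ring with no stereo mark, and C4 is a terminal methylene carbon. At the saddle point, the reacting atoms C3, C1, C4, S9 and O6 form a ring of five atoms.

Barriers from the reactant at its lowest located minimum, in electronic energy, in the gas phase, on geometries optimised at B3LYP-D3(BJ)/def2-SVP. -0.4 kcal/mol: by so much this step's barrier moves from B3LYP/def2-SVP, 10.9 kcal/mol, to B3LYP-D3(BJ)/def2-SVP, 10.5 kcal/mol. The class's own record, 99 steps computed alike: a median move of -0.8 kcal/mol, eight of ten from -1.5 kcal/mol to +0.1 kcal/mol: this step lies inside that span. Add the class's median to a barrier at B3LYP/def2-SVP: in eight of ten or more of these steps the sum lay within 0.9 kcal/mol of the barrier at B3LYP-D3(BJ)/def2-SVP; on a next step of the class allow for as much. For this step the sum is 10.1 kcal/mol and the barrier at B3LYP-D3(BJ)/def2-SVP 10.5 kcal/mol: 0.4 kcal/mol apart, within the allowance; taken as it is, the barrier at B3LYP/def2-SVP misses that at B3LYP-D3(BJ)/def2-SVP by 0.4 kcal/mol; this step is one of the 99 steps counted. This step's barrier is better taken from ωB97M-V/def2-TZVP, which on the same geometries gives 22.7 kcal/mol.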